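`C1COC([C:5]#[N+:9][S-:8])O1.FC(F)(F)[C:7]#[N:2]`

Only the group on C7 differs between the two reactions. In `[N:2]#[C:7]C(F)(F)F` C7 carries a trifluoromethyl group, and in `N#Cc1cccc(Cl)c1` the same carbon carries a 3-chlorophenyl group; the other reactant is `[S-][N+]#CC1OCCO1` in both. The trifluoromethyl reaction, with labels on the reacting atoms, is drawn as `C1COC([C:5]#[N+:9][S-:8])O1.FC(F)(F)[C:7]#[N:2]>>FC(F)(F)[c:7]1[s:8][n:9][c:5](C2OCCO2)[n:2]1`. The 3-chlorophenyl reaction is drawn with the same labels.

Two bonds form in this step: C5-N2 and S8-C7. The varied group is attached directly to C7, an atom of one of these new bonds, and C7 is bonded to N2, an atom of the other. What does this one change do to the barrier? What does it do to each new bond at the transition state?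

The barrier comes first. Unless the sentence names something else, read every energy as electronic energy at ωB97M-V/def2-TZVP on geometries from B3LYP-D3(BJ)/def2-SVP in the gas phase and every barrier as measured from the separated molecules. In the calculation, from the 3-chlorophenyl member to the trifluoromethyl member the barrier in electronic energy above the separated molecules at ωB97M-V/def2-TZVP//B3LYP-D3(BJ)/def2-SVP in the gas phase goes down by 5.1 kcal/mol, from 5.1 kcal/mol to 0.0 kcal/mol. What of the energies from the method that gave the geometries? The barrier in electronic energy above the separated molecules at B3LYP-D3(BJ)/def2-SVP in the gas phase for the 3-chlorophenyl member, 0.9 kcal/mol, is higher than that for the trifluoromethyl member, -3.2 kcal/mol.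

Now the transition states, beginning at the carbon that bears the varied group. How long is S8-C7 there? S8-C7 at the transition state of the 3-chlorophenyl member, 2.66 Å, is longer than that bond at the transition state of the trifluoromethyl member, 2.51 Å.

C5-N2 closes on N2, the atom bonded to C7. How long is this bond at the same point of the path? C5-N2 at the transition state of the trifluoromethyl member, 2.25 Å, is longer than that bond at the transition state of the 3-chlorophenyl member, 2.10 Å.

Lengths are one measure, and bond order is another. By bond order is meant the Wiberg bond order in the IAO basis, at B3LYP-D3(BJ)/def2-SVP. How far has S8-C7 come? The share of its change in bond order that S8-C7 has made at the transition state of the 3-chlorophenyl member, 21%, and that at the transition state of the trifluoromethyl member, 23%, are about the same. And C5-N2? The share of its change in bond order that C5-N2 has made at the transition state of the 3-chlorophenyl member, 22%, is larger than that at the transition state of the trifluoromethyl member, 16%. Within the 3-chlorophenyl member, how do the two new bonds stand against each other? C5-N2 and S8-C7 are about equally far along at the transition state of the 3-chlorophenyl member. Where does the transition state lie on the path? The transition state is early in both members.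

Where does the step end? The ring of the product is closed in both members, with the varied group still on C7. The reaction energy in electronic energy between the separate, relaxed molecules of the two sides at ωB97M-V/def2-TZVP//B3LYP-D3(BJ)/def2-SVP in the gas phase for the 3-chlorophenyl member, -62.2 kcal/mol, is higher than that for the trifluoromethyl member, -68.4 kcal/mol.

Does the barrier go along with the C5-N2 distance at the transition state?

In this pair the lower barrier in electronic energy above the separated molecules at ωB97M-V/def2-TZVP//B3LYP-D3(BJ)/def2-SVP in the gas phase goes with the longer C5-N2 distance at the transition state.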